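Let us put both molecules on the board and read them as drawn. One is `CC(=O)[C:8]#[N+:2][O-:6]`: a linear run of three atoms, C8, N2 and O6, with a formal positive charge on N2 and a formal negative charge on O6. C8 carries an acetyl group, so a carbonyl carbon sits directly next to a reacting atom. The other molecule is `CC(C)O[CH:1]=[CH2:5]`: a carbon-carbon double bond whose inner carbon, C1, bears an isopropoxy group through oxygen, while C5 is a plain methylene end.

The product is `CC(=O)[C:8]1=[N:2][O:6][CH2:5][C@@H:1]1OC(C)C`. Reading it against the two starting molecules, we see two new bonds. C8-C1 forms, joining the acetyl-bearing carbon to the alkoxy-bearing carbon. O6-C5 forms, joining the charged oxygen to the methylene end. C1-C5 drops to a single bond, and C8-N2, drawn triple at the start, is drawn double in the product. The drawn product holds a ring of five atoms, with the acetyl group and the isopropoxy group on neighbouring ring carbons, and C1 has become a stereocentre.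

What do we want to know? Where do the atoms of the two new bonds stand at the start of the stretch in which the bonds change, and what is the energy there? Where on that stretch does the transition state lie? How long are the two new bonds at that place, and how high is the barrier?

Two conventions go on the side of the board. For the energies, unless something else is named, an energy here is an electronic energy at B3LYP-D3(BJ)/def2-SVP in the gas phase, and a barrier is counted from the complex of the two partners. For the bonds, by bond order is meant the Wiberg bond order in the IAO basis.

Now we walk along the path from the reactant end. We look at the two contacts that are to become bonds, carbon to carbon and oxygen to carbon. In the calculation, 3% into the stretch of the path in which the bonds change, the electronic energy at B3LYP-D3(BJ)/def2-SVP in the gas phase stands at 10.9 kcal/mol above the complex of the two partners; C8-C1 is 2.52 Å long (bond order 0.06), O6-C5 is 2.60 Å long (0.05).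

Next we ask whether the path has any pause in it, some place where the system rests between the two closures. The computed profile says that the path has a single stage.

So we go on to the top of the profile, and we keep our eyes on the same two distances within the ring of five reacting atoms. As for its place, the transition state comes at 36% of the stretch of the path in which the bonds change. At that place on the path, 36% into the stretch of the path in which the bonds change, the electronic energy at B3LYP-D3(BJ)/def2-SVP in the gas phase stands at 18.4 kcal/mol above the complex of the two partners; C8-C1 is 2.15 Å long (bond order 0.34), O6-C5 is 2.30 Å long (0.24). On the question of character, judged by how far the bond changes have come, the transition state is early.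

What remains is the height. The path's own top corresponds to a barrier of 18.4 kcal/mol in electronic energy above the complex of the two partners at B3LYP-D3(BJ)/def2-SVP in the gas phase. On the same geometries, the second method yields a barrier of 22.2 kcal/mol in electronic energy above the complex of the two partners at ωB97M-V/def2-TZVP//B3LYP-D3(BJ)/def2-SVP in the gas phase.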